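The new bonds to find in `Cl[C:3]1=[CH:6][CH:5]=[CH:8]C1.O=C/[CH:2]=[CH:4]/C(F)(F)F>>O=C[C@@H:2]1[C@@:3]2(Cl)C[C@H:8]([CH:5]=[CH:6]2)[C@H:4]1C(F)(F)F` are C3-C2 and C8-C4. As drawn, from left to right, this step is a Diels-Alder reaction. On the left stands the diene `Cl[C:3]1=[CH:6][CH:5]=[CH:8]C1`, a five-membered ring of four alkene carbons and one methylene carbon, with its double bonds at C3-C6 and C5-C8. Chlorine sits on C3, one end of the diene, and hydrogen sits on C8, the other end. Its partner is `O=C/[CH:2]=[CH:4]/C(F)(F)F`, an open-chain aldehyde with a trans double bond between C2 and C4. C2 carries the formyl group and C4 carries the trifluoromethyl group, and each of these two carbons also bears one hydrogen. The pairing as drawn puts chlorine-bearing C3 onto formyl-bearing C2, and hydrogen-bearing C8 onto the carbon with the trifluoromethyl group. C3-C6 drops to a single bond. C5-C8 drops to a single bond. C2-C4 drops to a single bond. C6-C5 rises to a double bond. On the right stands `O=C[C@H:2]1[C@H:4](C(F)(F)F)[C@H:8]2[CH:5]=[CH:6][C@:3]1(Cl)C2`, a bicyclic aldehyde with a new six-membered ring. The methylene carbon bridges C3 and C8 across that ring. Around C3 the product has chlorine, C2, C6 and the methylene carbon; around C8 it has hydrogen, C4, C5 and the methylene carbon. Electronic energies in the gas phase are used throughout; by reaction energy is meant the difference between the separate, relaxed molecules of the two sides; both levels are run on one set of geometries, from B3LYP-D3(BJ)/def2-SVP. This step's reaction energy is -21.4 kcal/mol at B3LYP/def2-SVP and -32.4 kcal/mol at B3LYP-D3(BJ)/def2-SVP; the shift is -11.0 kcal/mol. For this class (4,069 counted steps), the shift has its median at -9.3 kcal/mol; -11.3 kcal/mol to -7.7 kcal/mol holds eight of ten; this step, one of those counted, lies inside that span. As to a further step of the class, the reaction energy at B3LYP-D3(BJ)/def2-SVP is estimated as the one at B3LYP/def2-SVP less 9.3 kcal/mol, with a margin of 2.0 kcal/mol (how far that span reaches from its median); the margin is on the shift between the two levels alone, not on how accurate either level is. This step by the rule: -21.4 kcal/mol less 9.3 kcal/mol comes to -30.7 kcal/mol; the calculation at B3LYP-D3(BJ)/def2-SVP has -32.4 kcal/mol, 1.7 kcal/mol away, inside the margin.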